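`C1C[C:4](=[O+:8][O-:6])C1.Fc1ccc(C[SH:9])cc1`

The bonds at issue are C4-S9, O6-H9 and S9-H9, and their non-hydrogen atoms carry these labels in the reaction: `C1C[C:4](=[O+:8][O-:6])C1.Fc1ccc(C[SH:9])cc1>>Fc1ccc(C[S:9][C:4]2([O:8][OH:6])CCC2)cc1`. As drawn, from left to right, this step is an addition of the S-H bond of a single thiol molecule across a carbonyl oxide, computed in the gas phase.

On the left stand two molecules. The carbonyl oxide is built on a four-membered carbon ring. One of the ring's carbons, C4, carries a double bond to O8, and O8 carries the formal positive charge. O6, joined to O8 by a single bond, ends the chain and carries the formal negative charge. The two formal charges cancel, and the molecule as a whole is neutral. The thiol is a benzyl thiol: S9 holds H9 and a methylene group, and that methylene stands on a benzene ring with fluorine para to it.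

On the right stands one neutral molecule. C4-S9 is a new bond, and the sulfur atom now links C4 to the methylene group as a thioether. S9-H9 is lost. H9 sits on the terminal oxygen, and O6-H9 is a new bond. C4-O8 drops to a single bond, and the formal charges on O8 and O6 are gone from the drawing. O8, O6 and H9 now make up a hydroperoxy group on C4. C4, a doubly bonded ring carbon on the left, has four single bonds on the right, and the sulfur and the hydroperoxy group share that one carbon.

Throughout this class two molecules become one; the geometries, the harmonic frequencies and the energies all come from one level, B3LYP-D3(BJ)/def2-SVP in the gas phase; both reaction energies are taken between the separate, relaxed molecules of the two sides, the reactant side's energy being taken off the product side's; ideal gases, 1 atm for each species, 298.15 K: so the free energies are defined; the entropy term is the step's change of entropy times minus the temperature, and entropy that is lost gives that term a plus sign. A correction of +18.3 kcal/mol leads from this step's reaction energy of -50.3 kcal/mol in electronic energy to -32.0 kcal/mol in free energy. +14.3 kcal/mol is the entropy term by itself: two freely moving molecules have become one, which trades translation and rotation for vibration; the remaining +4.0 kcal/mol of the correction comes from zero-point energy and thermal enthalpy. Over all 30,148 computed steps in which two molecules become one, whatever their class, none larger than 28 non-hydrogen atoms, the median of the corrections is +18.1 kcal/mol and four in five fall between +16.0 kcal/mol and +19.8 kcal/mol; for a step whose class is not counted, that gives the rule by the count of molecules: electronic reaction energy plus 18.1 kcal/mol, margin 2.1 kcal/mol. The margin is too narrow for some kinds of joining, though, whose correction is only about 15 kcal/mol. Taken by itself, this class has 92 counted steps with a median correction of +17.8 kcal/mol, and +17.0 kcal/mol to +19.1 kcal/mol holds four in five; this step's own correction lies inside that range. The reaction energy in free energy of a further step of this class is estimated as its electronic reaction energy plus 17.8 kcal/mol, the margin being 1.3 kcal/mol, and at least four in five of the counted corrections lie that near the median; such a margin covers the correction alone and says nothing of how accurate either reaction energy is. On this step, by the count of molecules alone, -50.3 kcal/mol plus 18.1 kcal/mol gives -32.2 kcal/mol, which lies 0.2 kcal/mol from the computed -32.0 kcal/mol: inside the count's margin of 2.1 kcal/mol. The class's rule yields -50.3 kcal/mol plus 17.8 kcal/mol, that is -32.5 kcal/mol, and leaves 0.5 kcal/mol to the computed -32.0 kcal/mol: inside the class's margin of 1.3 kcal/mol; on this step the rule by the count of molecules is the closer of the two.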